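What sits at the reacting atoms of `[CH:4]#[CH:3].C[B:5](Br)[Br:6]>>C[B:5](Br)/[CH:4]=[CH:3]\[Br:6]`? In ethyne, C3 and C4 each carry one hydrogen and are joined to each other by a triple bond. In methylboron dibromide, B5 carries a methyl group and two bromine atoms, and one of these bromines is Br6.

As drawn, from left to right, this step is a haloboration of an alkyne, boron and the halogen adding to one side over four centres.

Which bonds change between the labelled atoms? Two bonds form, C4-B5 and C3-Br6, and one breaks, B5-Br6. C4-C3 is drawn as a triple bond on the left and as a double bond on the right.

What is new in the product? C4 now bears boron and C3 now bears Br6, the two standing cis across the double bond. B5 now bears one bromine beside its methyl group.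

The two barriers told here count from the separated molecules; in this class two molecules meet at the saddle point; all at B3LYP-D3(BJ)/def2-SVP, geometries and harmonic frequencies too, as ideal gases at 298.15 K and 1 atm each.

Three terms lead from the electronic barrier to the free energy of activation: zero-point energy, thermal enthalpy, and minus the temperature times the entropy, each as a change.

In electronic energy the barrier is 12.1 kcal/mol, in free energy 24.1 kcal/mol: this step's correction comes to +12.0 kcal/mol.

Taken alone the entropy term amounts to +12.0 kcal/mol; joining two freely moving molecules into one unit at the saddle point trades translation and rotation for vibration.

In the 59 steps counted for this class the median correction is +12.3 kcal/mol, four in five from +10.4 kcal/mol to +13.9 kcal/mol; this step's correction lies inside that range.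

Adding 12.3 kcal/mol to the electronic barrier of each of these steps gave the one in free energy to within 1.9 kcal/mol in at least four cases in five: the margin to keep.

Here: 24.4 kcal/mol by the sum, 24.1 kcal/mol by the calculation: 0.3 kcal/mol apart, inside the margin.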